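Student: People quote several different barriers for one saddle point, so what does "the barrier" of this step mean?

Tutor: Begin with the bonds that the drawing demands, in `c1ccc([C:9]#[N+:7][S-:2])cc1.C[C:1](c1ccoc1)=[CH2:6]>>C[C@:1]1(c2ccoc2)[S:2][N:7]=[C:9](c2ccccc2)[CH2:6]1`. C9-C6 forms and S2-C1 forms. C6-C1 drops to a single bond, and C9-N7, drawn triple on the left, is drawn double on the right. No bond breaks outright in the drawing. The two reactants close up into a five-membered ring, with sulfur and nitrogen bonded to each other in it. The step drawn here, read from left to right, is a 1,3-dipolar cycloaddition of a nitrile sulfide to an alkene.

Three questions stay open. From where is the climb counted? What happens to it when the geometries stay and the level of theory changes? And where does the step lead?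

We need a convention before any number. Unless something else is named, an energy here is an electronic energy at ωB97M-V/def2-TZVP on geometries from B3LYP-D3(BJ)/def2-SVP in the gas phase and a barrier is counted from the separated molecules.

On that convention the calculation gives the step a barrier that comes to 10.9 kcal/mol above the separated molecules, in electronic energy at ωB97M-V/def2-TZVP//B3LYP-D3(BJ)/def2-SVP in the gas phase. The two partners also form a complex, and that minimum offers a second starting point. Taken from there, the same saddle point has a barrier that comes to 20.0 kcal/mol above the complex of the two partners, in electronic energy at ωB97M-V/def2-TZVP//B3LYP-D3(BJ)/def2-SVP in the gas phase. How far apart do the two zeros lie at the level of the geometries? Counted from the complex of the two partners the barrier in electronic energy at B3LYP-D3(BJ)/def2-SVP in the gas phase is 11.0 kcal/mol higher than counted from the separated molecules. Keep basis-set superposition in mind: with a double-zeta basis, partners that sit close use each other's basis functions, so the complex and the saddle point both come out a few kcal/mol too low relative to the separated molecules.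

Now keep the structures as they are and change only the method that prices them. What does each level give? In the calculation, the barrier in electronic energy above the separated molecules in the gas phase, always with the saddle point and the minima on both sides as optimised at B3LYP-D3(BJ)/def2-SVP, comes to 5.1 kcal/mol at B3LYP-D3(BJ)/def2-SVP, 5.5 kcal/mol at B3LYP-D3(BJ)/6-31G(d), 10.9 kcal/mol at M06-2X/6-311+G(d,p), 4.9 kcal/mol at PBE0-D3(BJ)/def2-SVP and 10.9 kcal/mol at ωB97M-V/def2-TZVP.

Next, set each of three of these against the level of the geometries. Here, going from B3LYP-D3(BJ)/def2-SVP to B3LYP-D3(BJ)/6-31G(d)//B3LYP-D3(BJ)/def2-SVP, in electronic energy in the gas phase, moves the barrier, counted from the separated molecules, by 0.4 kcal/mol: the two values count as about the same. Likewise, going from B3LYP-D3(BJ)/def2-SVP to PBE0-D3(BJ)/def2-SVP//B3LYP-D3(BJ)/def2-SVP, in electronic energy in the gas phase, moves the barrier, counted from the separated molecules, by 0.2 kcal/mol: the two values count as about the same. For the third comparison, going from B3LYP-D3(BJ)/def2-SVP to M06-2X/6-311+G(d,p)//B3LYP-D3(BJ)/def2-SVP, in electronic energy in the gas phase, raises the barrier, counted from the separated molecules, by 5.8 kcal/mol.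

That leaves the far end of the path, where the ring stands closed. The step shows a reaction energy that comes to -29.6 kcal/mol between the minima at the two ends of the path, in electronic energy at B3LYP-D3(BJ)/def2-SVP in the gas phase. The path shows a reaction energy that comes to -39.3 kcal/mol between the minima at the two ends of the path, in electronic energy at ωB97M-V/def2-TZVP//B3LYP-D3(BJ)/def2-SVP in the gas phase.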